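`CS[CH:1]=[C:7]=O.CC(C)(C)OC[CH:2]=[O:6]>>CS[C@H:1]1[C:7](=O)[O:6][C@H:2]1COC(C)(C)C`

`O=[C:7]=[CH:1]F.CC(C)(C)OC[CH:2]=[O:6]>>CC(C)(C)OC[C@H:2]1[C@@H:1](F)[C:7](=O)[O:6]1`

One class holds both reactions shown: taken from left to right as drawn, either one is a [2+2] cycloaddition of a ketene with a carbonyl compound to a beta-lactone.

Both reactions share one partner on the left-hand side: an aldehyde whose carbonyl carbon C2, double-bonded to O6, carries a methylene group joined through an ether oxygen to a tert-butyl group. Beside it stands a ketene in which C1 is double-bonded to C7, and C7 carries a terminal carbonyl oxygen. The one group that is changed stands on C1, which also bears a hydrogen: in the methylthio member C1 is bonded to the sulfur of a methylthio group, in the fluoro member to a fluorine. The right-hand side of each reaction is a single molecule, a beta-lactone with a four-membered ring. Two bonds are new there, and both close that ring: C1-C2 forms between the two partners, and C7-O6 forms between them as well. C1-C7 drops to a single bond, C2-O6 drops to a single bond, and both remain in the ring. On the right-hand side the changed group stands on C1, a ring carbon bonded to both C7 and C2. On each side, then, it sits directly on an atom whose bonds change.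

What is compared throughout is the electronic reaction energy at B3LYP-D3(BJ)/def2-SVP; the same structures, those optimised in the gas phase, are used in both media; for both members the reaction energy is taken between the separate, relaxed molecules of the two sides, right-hand side less left-hand side; reaction energies are ranked with their signs, the more negative being the lower, and not ranked at 1.0 kcal/mol or less apart.

In the gas phase, -34.5 kcal/mol is computed as the reaction energy of the methylthio member, -46.6 kcal/mol as that of the fluoro member; the two differ by 12.1 kcal/mol, with the fluoro member the lower.

The methylthio member has a reaction energy of -34.5 kcal/mol in a conductor-like polarizable continuum model of acetonitrile, the fluoro member one of -46.2 kcal/mol; the difference comes to 11.7 kcal/mol, and the lower value belongs to the fluoro member.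

The difference, the fluoro member's reaction energy less the methylthio member's, is what a formal exchange would cost or give: the fluoro member's reaction forwards together with the methylthio member's backwards.

On going from the gas phase to the conductor-like model of acetonitrile the reaction energy of the methylthio member shifts by 0.0 kcal/mol, the one of the fluoro member by +0.4 kcal/mol; with its sign, the difference is -12.1 kcal/mol before and -11.7 kcal/mol after the change, 0.4 kcal/mol apart.

Within the class (461 counted pairs from 357 reactions), 0.3 kcal/mol is the median size of a difference's change, 0.5 kcal/mol that of a reaction energy's shift; in eight pairs out of ten the change is 0.8 kcal/mol or less; a lower member is named in the gas phase in 393 pairs; in the conductor-like model of acetonitrile that member stays lower in 383, gives way in none, and the call is too close in 10; this pair was itself counted.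

If the pair is a new one of this class, take the difference in the conductor-like model of acetonitrile to be its value in the gas phase: within 0.8 kcal/mol of that value eight times out of ten; of the 393 ranked pairs the ranking survives in 383; for a single reaction energy the median shift is 0.5 kcal/mol, above the difference's 0.3 kcal/mol yet under two times that; the counts compare one setting with the other and give no verdict on the continuum model.

The rule, applied to this pair, misses by 0.4 kcal/mol, within the 0.8 kcal/mol allowed; the ranking is the same both times: the fluoro member lies lower in the gas phase and in the conductor-like model of acetonitrile.

How often such an estimate holds was counted on some computed cases of the class; for further cases it may hold less often.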